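The reactant `C[C:9]1=[C:8](OC(C)C)[CH2:3][S:7](=O)(=O)[CH2:2]1` is a five-membered ring of one sulfur atom, S7, and four carbons. S7 carries two oxo oxygens and is bonded to two methylene carbons, C2 and C3. C8 and C9 share the ring's double bond. C8 is bonded to C3 and bears the isopropoxy group through its oxygen; C9 is bonded to C2 and bears a methyl group.

What does this ring give? The reaction as drawn is `CC(C)O[C:8]1=[C:9](C)[CH2:2][S:7](=O)(=O)[CH2:3]1>>CC(C)O[C:8]([C:9](C)=[CH2:2])=[CH2:3].O=[S:7]=O`.

Which bonds to sulfur go? S7 keeps both of its oxygens and leaves as sulfur dioxide, `O=[S:7]=O`. C3-S7 breaks and C2-S7 breaks, so the ring opens on both sides of S7 and the two methylene carbons are left with no bond to sulfur.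

What becomes of the four carbons? They remain a chain, running C3, C8, C9, C2. C3-C8 rises to a double bond, C9-C2 rises to a double bond, and C8-C9 drops to a single bond. The product is the diene `[CH2:2]=[C:9](C)[C:8](=[CH2:3])OC(C)C`, its two double bonds joined by C8-C9.

Where do the groups end up? The isopropoxy group stays on C8 and the methyl group stays on C9, so each stands on an inner carbon of the diene, and C2 and C3 are its two methylene ends. No bond to either group is made or broken.

How high is the barrier of this step?

Energies are electronic, at B3LYP-D3(BJ)/def2-SVP; the barrier is counted from the minimum at the reactant end of the path; each number in a solvent rests on single points at the gas-phase geometries and is set against the gas phase; 0.5 kcal/mol or less counts as about the same. For this loss of sulfur dioxide from the ring, the calculation gives a barrier of 18.0 kcal/mol in the gas phase. In the conductor-like model acetonitrile raises the barrier by 0.1 kcal/mol and toluene raises it by 0.2 kcal/mol: both count as about the same as in the gas phase. In SMD acetonitrile raises the barrier by 0.2 kcal/mol and toluene raises it by 0.3 kcal/mol: both count as about the same as in the gas phase. For each solvent the two continuum models, the conductor-like one and SMD, give barriers within 0.5 kcal/mol of each other.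

Charges are IAO charges. The labelled atoms are the sulfur S7, the methylene carbons C2 and C3, the carbon C8 with the isopropoxy group and the carbon C9 with the methyl group; at them C3-S7 and C2-S7 break, C3-C8 and C9-C2 rise to double bonds, and C8-C9 drops to a single bond. At the transition state the labelled atoms bear 0.51 e less charge, signs aside, than at the reactant end of the path. In every 100 steps computed alike whose labelled atoms bear over 0.10 e less charge, signs aside, at the transition state, acetonitrile in the conductor-like model lowers the barrier in 31, raises it in 33 and leaves it about the same in 36: this step belongs to the 36 with about the same barrier; in SMD acetonitrile leaves this step's barrier about the same. B3LYP-D3(BJ)/def2-SVP puts this step's gas-phase barrier too low: on the same geometries ωB97M-V/def2-TZVP gives 31.7 kcal/mol.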